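Start with the ring as drawn. The methoxycarbonyl member is `COC(=O)[C:1]1=[C:6](c2ccccc2)[CH2:8][O:9][C:7](=O)[CH2:3]1` and the formyl member is `O=C[C:1]1=[C:6](c2ccccc2)[CH2:8][O:9][C:7](=O)[CH2:3]1`. Each is a six-membered lactone with C1-C6 drawn as its double bond. C6 carries a phenyl ring. C3 is a methylene between C1 and the carbonyl carbon C7, and C8 is a methylene between C6 and the ring oxygen O9. The reaction is `COC(=O)[C:1]1=[C:6](c2ccccc2)[CH2:8][O:9][C:7](=O)[CH2:3]1>>COC(=O)[C:1]([C:6](c1ccccc1)=[CH2:8])=[CH2:3].O=[C:7]=[O:9]`: C3-C7 and C8-O9 break, C7 and O9 leave as carbon dioxide, and C3, C1, C6 and C8 remain as a diene. C3-C1, C6-C8 and C7-O9 rise to double bonds, while C1-C6 drops to a single bond. The one change is the group on C1. That atom loses no bond outright, and it stands next to C3, which loses C3-C7.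

The forecaster reasoned that C3 would build up electron density as C3-C7 stretched, and mistakenly held that this density would be relayed through C1 to the group; C1 is the middle carbon of an allyl unit, so conjugation would carry such density to C6 instead. From that mistaken premise, it reasoned that a formyl group would pull that density away better than an ester group. The forecaster thought the ester oxygen would donate back into its own carbonyl and soften its pull. The forecaster also expected the formyl group to conjugate better with the growing diene. The forecaster argued that both effects would count for more in the transition state than in the reactant. The forecaster expected the formyl member to have the lower barrier, and it guessed a definite gap between the two.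

Barriers are counted from the reactant at its lowest located minimum; unless something else is named they are given in electronic energy, in the gas phase, at ωB97M-V/def2-TZVP//B3LYP-D3(BJ)/def2-SVP. The direction: the blind forecast that the formyl member would have the lower barrier does not hold: the barrier in electronic energy above the reactant at its lowest located minimum at ωB97M-V/def2-TZVP//B3LYP-D3(BJ)/def2-SVP in the gas phase for the methoxycarbonyl member, 49.4 kcal/mol, is lower than that for the formyl member, 51.8 kcal/mol. The blind forecast of 1.3 kcal/mol for the gap by which the formyl member would lie below the other, both barriers taken in electronic energy above the reactant at its lowest located minimum at ωB97M-V/def2-TZVP//B3LYP-D3(BJ)/def2-SVP in the gas phase, came out 3.7 kcal/mol too large. Going from the methoxycarbonyl member to the formyl member, the barrier in electronic energy above the reactant at its lowest located minimum at ωB97M-V/def2-TZVP//B3LYP-D3(BJ)/def2-SVP in the gas phase of the formyl member lies 2.4 kcal/mol above that of the methoxycarbonyl member.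

Now the transition states. The group stands next to C3. The bond to ask about next is C3-C7, and then C8-O9 on the other side of the ring. The bond orders are of Wiberg's kind, in the IAO basis, at B3LYP-D3(BJ)/def2-SVP. C8-O9 is further along than C3-C7 at the transition state of the methoxycarbonyl member. At the transition state of the formyl member, C3-C7 is less advanced than C8-O9. Across the pair, the two members are about the same in the C3-C7 distance, the C8-O9 distance, the mean share of their change in bond order that the two breaking bonds have made and the synchronicity, all at the transition state. Along the reaction path, the transition state is central in both members.

The step ends at the free diene and carbon dioxide, and there the reaction energy in electronic energy between the separate, relaxed molecules of the two sides at ωB97M-V/def2-TZVP//B3LYP-D3(BJ)/def2-SVP in the gas phase for the methoxycarbonyl member, 2.2 kcal/mol, is lower than that for the formyl member, 4.6 kcal/mol. As a final look at the barriers, the barrier in electronic energy above the reactant at its lowest located minimum at B3LYP-D3(BJ)/def2-SVP in the gas phase for the formyl member, 46.0 kcal/mol, is higher than that for the methoxycarbonyl member, 43.8 kcal/mol.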